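`[Rh+2:4]<-1<-2<-3<-4([O:3]C(=[O:6])C)(<-[c]5([c]4([c]3([c-]1(C)[c]25C)C)C)C)<-[n:1]1c(cc(-c2cc(ccc2)C#N)cn1)-c1[cH:5]c(F)c(cc1)F`

The organic partner is a pyridazine, held on Rh4 through its ring nitrogen N1. The carbon beside N1 carries a difluorophenyl group, and another carbon of the same ring, two atoms further along, carries a phenyl group with a nitrile at its meta position. The step in question is this one: `[Rh+2:4]<-1<-2<-3<-4([O:3]C(=[O:6])C)(<-[c]5([c]4([c]3([c-]1(C)[c]25C)C)C)C)<-[n:1]1c(cc(-c2cc(ccc2)C#N)cn1)-c1[cH:5]c(F)c(cc1)F>>[Rh+2:4]<-1<-2<-3<-45(<-[O:3]=C([OH:6])C)(<-[c]6([c-]4([c]3([c]2([c]16C)C)C)C)C)<-[n:1]1c(-c2[c:5]5c(F)c(cc2)F)cc(cn1)-c1cc(C#N)ccc1`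

What happens here is a carbon-hydrogen cleavage at rhodium in which a bound carboxylate takes the hydrogen. Arrows in the drawing mark atoms through which ligands lend electrons to the metal, and neighbouring carbons with arrows are held side-on as one unit. OrbMol v2 (a neural network potential) produced both energies and geometries. The complex carries one positive charge overall, and no counterion was included.

Reading the start, one turns first to the metal. The ligands on Rh4 at the start include pentamethylcyclopentadienyl and acetate. The methylated carbon ring lies side-on to Rh4 and takes no part in the change. The acetate is attached through O3 alone, with O6 as its free carbonyl oxygen, and the pyridazine completes the set at N1.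

The atoms that move lie on the difluorophenyl ring and the acetate. C5 is the carbon ortho to the link with the pyridazine; it stands between that link carbon and a carbon bearing fluorine, and it holds H5. As drawn, Rh4-C5 and H5-O6 form, and C5-H5 breaks. The acetate becomes acetic acid, still attached to Rh4, now through its carbonyl oxygen O3. In the end drawing, C5 belongs to a metallacycle that runs through Rh4, N1, the pyridazine carbon and the link carbon of the aryl ring. At the start C5 touches Rh4, a contact that is not drawn.

The drawing leaves several matters open. How far has H5 travelled at the transition state? How near has C5 come to Rh4 by then? Does the hold of O3 on Rh4 give way as the acetate takes the hydrogen? And what does the passage cost in energy?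

The hydrogen comes first. C5-H5 goes from 1.09 Å in the first minimum to 1.29 Å in the transition structure. H5-O6 goes from 1.37 Å at the saddle point to 0.98 Å in the second minimum. At the transition state the angle C5-H5-O6 comes to 164°. The metal side follows. Rh4-C5 is 2.26 Å in the transition state, against 2.63 Å in the first minimum and 2.04 Å in the second minimum. Rh4-O3 goes from 2.04 Å through 2.08 Å at the saddle point to 2.18 Å. The new ring takes shape around the metal. At the saddle point the angle O3-Rh4-C5 comes to 100°. The angle N1-Rh4-C5 passes from 76° in the transition state to 78° in the second minimum.

The energies remain. OrbMol v2 was fitted to ωB97M-V/def2-TZVPD, and a small network trained at that level on similar steps corrected the electronic energies. Zero-point energy is missing from the electronic energies, while a hydrogen moves in this step. Gas-phase electronic energy is meant, measured from the starting minimum. The step passes over a 4.8 kcal/mol barrier. The path was traced from one starting conformer. Opening the carboxylate chelate comes before this step and is not in the barrier. The end lies 13.4 kcal/mol below the start, with a barrier that comes to 18.2 kcal/mol for the way back remaining. Just this step of the cycle was calculated.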